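`CC(=O)[N-:4]/[N+:3](C)=[N:2]/C.COC(=O)O[CH:5]=[CH2:6]`

The bonds to be made and broken sit at N2, N3, N4, C5 and C6 in `CC(=O)[N-:4]/[N+:3](C)=[N:2]/C.COC(=O)O[CH:5]=[CH2:6]>>COC(=O)O[C@H:5]1[N:2](C)[N:3](C)[N:4](C(C)=O)[CH2:6]1`. The step drawn here, read from left to right, is a 1,3-dipolar cycloaddition of an azimine to an alkene.

Two molecules stand on the left. One is the azimine, a chain of three nitrogens, N2, N3 and N4, with a formal plus charge on the middle atom N3 and a formal minus charge on N4. N2 carries a methyl group and is drawn double-bonded to N3, which carries a methyl group of its own. N4 carries an acetyl group, attached through its carbonyl carbon. The other molecule is a vinyl carbonate. C5 and C6 make up its alkene: C5 holds one hydrogen and the oxygen of the methoxycarbonyloxy group, and C6 is a methylene end.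

One neutral molecule stands on the right, a saturated ring of five atoms: three nitrogens and two carbons. N2-C5 is one new bond and N4-C6 is the other. N2-N3 drops to a single bond, and C5-C6 drops to a single bond. The formal charges on N3 and N4 are gone on the product side, where each ring nitrogen has three single bonds. C5 is a stereocentre in the product, drawn with one configuration, and bears the carbonate oxygen next to N2 in the ring. C6 is a ring methylene bonded to the acetyl-bearing N4.

All energies are electronic energies in the gas phase; reaction energies are differences between the separate, relaxed molecules of the two sides; only the level of the energy changes: the geometries are those of B3LYP-D3(BJ)/def2-SVP. The reaction energy of this step is -53.5 kcal/mol at M06-2X/def2-TZVP, -55.9 kcal/mol at ωB97M-V/def2-TZVP; that is a shift of -2.4 kcal/mol. In this class, with 232 steps counted, the median shift is -2.1 kcal/mol and eight of ten fall between -2.6 kcal/mol and -1.2 kcal/mol; this step is among those counted and lies inside that span. For a further step in this class, the class's rule gives its reaction energy at ωB97M-V/def2-TZVP as the one at M06-2X/def2-TZVP less 2.1 kcal/mol, give or take 0.9 kcal/mol (how far the span above reaches from its median); such a margin covers the move from one level to the other and says nothing of the error left at the second. This step by the rule: -53.5 kcal/mol less 2.1 kcal/mol comes to -55.6 kcal/mol; the calculation at ωB97M-V/def2-TZVP has -55.9 kcal/mol; 0.3 kcal/mol apart, inside the margin.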